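`CO/[CH:4]=[CH:7]/[CH:5]=[CH:1]/C.FC(F)(F)[CH:9]=[O:2]>>CO[C@@H:4]1[CH:7]=[CH:5][C@H:1](C)[O:2][C@H:9]1C(F)(F)F`

`CO/[CH:4]=[CH:7]/[CH:5]=[CH:1]/C.C[CH:9]=[O:2]>>CO[C@@H:4]1[CH:7]=[CH:5][C@H:1](C)[O:2][C@H:9]1C`

As drawn, from left to right, either reaction is a hetero-Diels-Alder reaction of a diene with a heterodienophile.

The single change between the two structures stands on C9, the aldehyde carbon of the partner: the trifluoromethyl member carries a trifluoromethyl group there, and the methyl member carries a methyl group. Everything else in the starting materials is shared. Each member uses the same diene, a four-carbon unit in which C4-C7 and C5-C1 are double bonds joined through the single bond C7-C5, with a methoxy group on C4 and a methyl group on C1. The partner in each member is an aldehyde, and its C9-O2 double bond is the part that reacts. In both reactions two bonds form, C4-C9 and C1-O2, and no bond breaks. C4-C7, C5-C1 and C9-O2 each drops to a single bond, and C7-C5 rises to a double bond. The varied group sits directly on a reacting atom, C9, which receives the new bond C4-C9. Each product is a six-membered ring of C4, C7, C5, C1, O2 and C9, a dihydropyran whose one ring double bond is C7-C5. It bears the methoxy group on C4, the methyl group on C1, and the varied group on C9.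

The numbers compared are electronic energies in the gas phase; two barriers that lie 1.0 kcal/mol or less apart count as too close to call; a barrier means, for both members, the height above the separated molecules; one set of geometries, from B3LYP-D3(BJ)/def2-SVP, serves both levels. The members are compared by their exo transition states, and the endo ones are left out.

At B3LYP/def2-SVP the calculation gives 21.6 kcal/mol for the trifluoromethyl member and 31.2 kcal/mol for the methyl member; between the two lies a gap of 9.6 kcal/mol, the trifluoromethyl member being the lower.

At B3LYP-D3(BJ)/def2-SVP, the trifluoromethyl member has a barrier of 13.1 kcal/mol and the methyl member one of 23.1 kcal/mol, a gap of 10.0 kcal/mol with the trifluoromethyl member as the lower.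

The change from B3LYP/def2-SVP to B3LYP-D3(BJ)/def2-SVP moves the trifluoromethyl member's barrier by -8.5 kcal/mol and the methyl member's by -8.1 kcal/mol; with its sign, as the methyl member's barrier less the trifluoromethyl member's, the gap reads +9.6 kcal/mol and then +10.0 kcal/mol: a move of 0.4 kcal/mol.

Taking the counted pairs of the class together, 509 pairs of 516 reactions, a barrier's move has a median size of 7.2 kcal/mol, a gap's move one of 0.3 kcal/mol, and eight of ten gaps move by no more than 0.8 kcal/mol; of the 349 pairs whose gap is called at B3LYP/def2-SVP, the order at B3LYP-D3(BJ)/def2-SVP is the same in 322, the reverse in 2 and too close to call in 25; this pair is one of those counted.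

As for a further pair of this class, the gap at B3LYP-D3(BJ)/def2-SVP is estimated as the gap at B3LYP/def2-SVP, plus or minus 0.8 kcal/mol in eight cases of ten; a barrier by itself moves by 7.2 kcal/mol in the median, at least twice as far as a gap (0.3 kcal/mol); what is counted is what the change of level does to a pair's gap, not the error of either level.

The gap of this pair moves by 0.4 kcal/mol, which lies within the 0.8 kcal/mol that covers eight cases of ten; and the order stands: the lower barrier is the trifluoromethyl member's at B3LYP/def2-SVP and at B3LYP-D3(BJ)/def2-SVP.

How often such an estimate holds was counted on some computed cases of the class; for further cases it may hold less often.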